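Which bonds change in the step `[O-][N+:3]([O-])=[C:1](c1ccccn1)c1ccccn1.[CH2:5]=[O:2]>>O=[N+:3]([O-])[C:1](c1ccccn1)(c1ccccn1)[CH2:5][O-:2]`, in which partner A is `[O-][N+:3]([O-])=[C:1](c1ccccn1)c1ccccn1`, which bears C1 and N3, and partner B is `[CH2:5]=[O:2]`, which bears O2 and C5, where on the path does its transition state lie, and how high is its barrier?

The calculation places the HOMO of partner A at -5.4 eV at B3LYP-D3(BJ)/ma-def2-SVP (with p functions on hydrogen) and the LUMO of partner A at -1.3 eV at B3LYP-D3(BJ)/ma-def2-SVP (with p functions on hydrogen). Beside these stand the HOMO of partner B at -7.7 eV at B3LYP-D3(BJ)/ma-def2-SVP (with p functions on hydrogen) and the LUMO of partner B at -1.7 eV at B3LYP-D3(BJ)/ma-def2-SVP (with p functions on hydrogen). Which pairing of a filled orbital on one partner with an empty orbital on the other lies closer in energy? The gap from the HOMO of partner B to the LUMO of partner A at B3LYP-D3(BJ)/ma-def2-SVP (with p functions on hydrogen), 6.3 eV, is larger than the gap from the HOMO of partner A to the LUMO of partner B at B3LYP-D3(BJ)/ma-def2-SVP (with p functions on hydrogen), 3.7 eV.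

As drawn, from left to right, this step is an addition of a nitronate to an aldehyde, the carbon-carbon step of the Henry reaction.

Now the structures. C1 carries two pyridine rings, each attached through the ring carbon next to the ring nitrogen, and it is double-bonded to N3. N3 has a formal positive charge and bears two oxygens, each with a formal negative charge. C5 bears two hydrogens and is double-bonded to O2. One bond forms, C1-C5, and no bond breaks as drawn. C1-N3 drops to a single bond, the bond from N3 to one of its oxygens rises to a double bond, C5-O2 drops to a single bond, and O2 ends up with a formal negative charge. C1 ends with four bonds to carbon and nitrogen, and both pyridine rings stay on it.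

How far has the new bond come at the transition state, and what has become of the two double bonds? The optimised structure has C1-C5 at 1.89 Å at the transition state, against C1-C5 at 1.65 Å at the product end of the path. Charges are IAO charges and bond orders are Wiberg bond orders in the IAO basis, at B3LYP-D3(BJ)/ma-def2-SVP (with p functions on hydrogen). The new bond shows a bond order of 0.54 for C1-C5 at the transition state. The two drawn double bonds show a bond order of 1.04 for C1-N3 and a bond order of 1.42 for C5-O2. C1-C5 stands at 66% of its change in bond order, and this is a late transition state.

Which partner gives electrons? Partner A has given up 0.50 e of charge at the transition state, and partner B has taken up 0.50 e of charge at the transition state. The carbon of partner A shows a charge of -0.08 e on C1 at the reactant end of the path and then a charge of -0.02 e on C1 at the transition state. The carbon of partner B shows a charge of 0.16 e on C5 at the reactant end of the path and then a charge of 0.06 e on C5 at the transition state.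

How high is the barrier? The setting, unless another is named: electronic energy, ωB97M-V/def2-TZVP//B3LYP-D3(BJ)/ma-def2-SVP (with p functions on hydrogen), a conductor-like polarizable continuum model of dimethyl sulfoxide; a barrier is measured from the separated molecules; the geometries were optimised in that medium too. In the calculation, the climb comes out as a barrier of 1.5 kcal/mol above the separated molecules, in electronic energy at ωB97M-V/def2-TZVP//B3LYP-D3(BJ)/ma-def2-SVP (with p functions on hydrogen) in a conductor-like polarizable continuum model of dimethyl sulfoxide. The same transition state stands at a barrier of 6.2 kcal/mol above the complex of the two partners, in electronic energy at ωB97M-V/def2-TZVP//B3LYP-D3(BJ)/ma-def2-SVP (with p functions on hydrogen) in a conductor-like polarizable continuum model of dimethyl sulfoxide.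

What does it cost to bend each partner into shape? The electronic distortion energy of partner B at B3LYP-D3(BJ)/ma-def2-SVP (with p functions on hydrogen) in a conductor-like polarizable continuum model of dimethyl sulfoxide, 13.9 kcal/mol, is larger than that of partner A, 12.0 kcal/mol. The 12.0 kcal/mol of electronic energy to distort partner A, the 13.9 kcal/mol of electronic energy to distort partner B and the electronic interaction energy of -23.4 kcal/mol between them add up to the barrier of 2.5 kcal/mol in electronic energy above the separated molecules at B3LYP-D3(BJ)/ma-def2-SVP (with p functions on hydrogen) in a conductor-like polarizable continuum model of dimethyl sulfoxide.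

Where does the step end? The step closes with a reaction energy between the separate, relaxed molecules of the two sides, in electronic energy at ωB97M-V/def2-TZVP//B3LYP-D3(BJ)/ma-def2-SVP (with p functions on hydrogen) in a conductor-like polarizable continuum model of dimethyl sulfoxide that comes to -1.7 kcal/mol.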